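Start with the drawing for the 2-chlorophenyl member: `FC(F)(F)[C:4]([CH:3]=[CH2:9])=[CH2:5].Clc1ccccc1[CH:6]=[O:7]>>FC(F)(F)[C:4]1=[CH:3][CH2:9][C@@H:6](c2ccccc2Cl)[O:7][CH2:5]1`. The diene `[CH2:9]=[CH:3][C:4](=[CH2:5])C(F)(F)F` carries a trifluoromethyl group on C4, an atom that gains no new bond, and its two ends, C5 and C9, are the carbons that react. The aldehyde `[O:7]=[CH:6]c1ccccc1Cl` has its carbonyl carbon C6 joined straight to a ring with a chlorine at the ortho position, and the carbonyl oxygen is O7. Two bonds form, C9-C6 and C5-O7, so a six-membered ring closes that holds one oxygen, and C3-C4 rises to a double bond in it, while C3-C9, C4-C5 and C6-O7 drop to single bonds. The second member keeps the same diene and swaps the aldehyde for `[O:7]=[CH:6]C(F)F`, where C6 bears a difluoromethyl group. That one change sits on C6 itself, an atom that gains a bond.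

From these structures the forecaster reasoned that the two fluorines would pull electron density out of the carbonyl and lower its empty orbital. It reasoned that C6 would then be very receptive to attack by C9. The forecaster judged that the small difluoromethyl group should be no trouble at the reacting centre. The forecaster expected the 2-chlorophenyl aldehyde to be held back by its conjugation with the ring, which would have to be partly given up as C6 pyramidalized. It also expected the ortho chlorine to get in the way right next to the reacting carbon and to force the ring to twist. The forecaster concluded that the difluoromethyl member would have the lower barrier, and it guessed a size for the gap between the two.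

Unless something else is named, barriers are counted from the separated molecules and given in electronic energy, in the gas phase, at ωB97M-V/def2-TZVP//B3LYP-D3(BJ)/def2-SVP. The blind forecast that the difluoromethyl member would have the lower barrier holds: the barrier in electronic energy above the separated molecules at ωB97M-V/def2-TZVP//B3LYP-D3(BJ)/def2-SVP in the gas phase for the difluoromethyl member, 18.4 kcal/mol, is lower than that for the 2-chlorophenyl member, 20.9 kcal/mol. On the size, the blind forecast of 3.0 kcal/mol for the gap by which the difluoromethyl member would lie below the other, both barriers taken in electronic energy above the separated molecules at ωB97M-V/def2-TZVP//B3LYP-D3(BJ)/def2-SVP in the gas phase, came out 0.5 kcal/mol too large, which counts as a hit. With the group on C6 swapped, the barrier in electronic energy above the separated molecules at ωB97M-V/def2-TZVP//B3LYP-D3(BJ)/def2-SVP in the gas phase of the difluoromethyl member lies 2.5 kcal/mol below that of the 2-chlorophenyl member. For comparison, the barrier in electronic energy above the separated molecules at B3LYP-D3(BJ)/def2-SVP in the gas phase for the difluoromethyl member, 11.9 kcal/mol, is lower than that for the 2-chlorophenyl member, 14.9 kcal/mol.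

For the two transition states, bond orders are Wiberg bond orders in the IAO basis, at B3LYP-D3(BJ)/def2-SVP. C9-C6 forms at C6, the atom that carries the varied group. The two members are about the same in the mean share of their change in bond order that the two forming bonds have made and the share of its change in bond order that C9-C6 has made, all at the transition state. C5-O7 closes on O7, the neighbour of C6. The share of its change in bond order that C5-O7 has made at the transition state of the difluoromethyl member, 35%, is smaller than that at the transition state of the 2-chlorophenyl member, 46%. At the transition state of the 2-chlorophenyl member, C5-O7 and C9-C6 are about equally far along.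

How evenly do the two bonds change? The synchronicity at the transition state of the 2-chlorophenyl member, 0.96, is larger than that at the transition state of the difluoromethyl member, 0.88.

The step ends at `FC(F)(F)C1=CC[C@@H](c2ccccc2Cl)OC1` and `FC(F)[C@@H]1CC=C(C(F)(F)F)CO1`. The reaction energy in electronic energy between the separate, relaxed molecules of the two sides at ωB97M-V/def2-TZVP//B3LYP-D3(BJ)/def2-SVP in the gas phase for the difluoromethyl member, -35.8 kcal/mol, is lower than that for the 2-chlorophenyl member, -29.0 kcal/mol.

Does the barrier go along with the share of its change that C5-O7 has made at the transition state?

In this pair the lower barrier in electronic energy above the separated molecules at ωB97M-V/def2-TZVP//B3LYP-D3(BJ)/def2-SVP in the gas phase goes with the smaller share of its change in bond order that C5-O7 has made at the transition state.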